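`N=[C:9]=[CH2:1].C[CH2:5][NH:3]O`

Reading the drawing: the ketenimine has a methylene end at C1 and, on the far side of C9, a nitrogen bearing one hydrogen, while C9 itself bears no hydrogen. The hydroxylamine partner has a methyl group and two hydrogens, one of them H5, on C5; N3 bears the ethyl chain, a hydroxyl group and H3. The reaction as drawn: `N=[C:9]=[CH2:1].C[CH2:5][NH:3]O>>[H]/N=[CH:9]\[CH3:1].C/[CH:5]=[N:3]/O`. The steps of one class all share one pattern of changing bonds between the same elements; in this step two carbon-hydrogen bonds form, a carbon-hydrogen bond breaks, a hydrogen-nitrogen bond breaks, a carbon-nitrogen single bond becomes a double bond and a carbon-carbon double bond becomes a single bond; the members are steps that start from two molecules, taken from a public data set and computed anew. Of a structure only the changing bonds, and which of them have an atom in common, decide on membership; 10 non-hydrogen atoms is the largest member's size. Now the named atoms. C5 and N3, which give up hydrogen, are bonded to each other; C1 and C9, which take it up, likewise. H5 passes from C5 to C9: C5-H5 breaks and C9-H5 forms. H3 passes from N3 to C1: N3-H3 breaks and C1-H3 forms. In the same step C5-N3 rises to a double bond and C1-C9 drops to a single bond. At the saddle point the reacting atoms form a ring of six atoms, in the order C1, C9, H5, C5, N3, H3. Out come an imine, in which C1 is now a methyl group and C9 bears the former H5, and an oxime, in which C5 bears one hydrogen and N3 bears none. On geometries from B3LYP-D3(BJ)/def2-SVP throughout: electronic energies in the gas phase, with barriers from the separated molecules. Between B3LYP-D3(BJ)/def2-SVP and ωB97M-V/def2-TZVP this step's barrier moves by +10.7 kcal/mol: from 35.3 kcal/mol to 46.0 kcal/mol. Eight of ten of the 62 steps of its class computed alike show a move between +9.3 kcal/mol and +12.2 kcal/mol, with a median of +10.6 kcal/mol: this step lies inside that span. For a next step of this class computed alike, add the class's median to its barrier at B3LYP-D3(BJ)/def2-SVP and allow 1.6 kcal/mol either way for the barrier at ωB97M-V/def2-TZVP: of the steps counted, eight of ten or more bear that out. If nothing is added, this step's barrier at B3LYP-D3(BJ)/def2-SVP is 10.7 kcal/mol off the one at ωB97M-V/def2-TZVP; the sum with the median, 45.9 kcal/mol, is 0.1 kcal/mol off, within the allowance. This step is itself among the 62 steps counted.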